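`CO/[C:8]([CH:2]=[CH2:9])=[CH:3]/[CH:5]=[CH:11]\[CH3:1]>>CO[C:8](=[CH:2]/[CH3:9])/[CH:3]=[CH:5]\[CH:11]=[CH2:1]`

`CC/[C:8]([CH:2]=[CH2:9])=[CH:3]/[CH:5]=[CH:11]\[CH3:1]>>CC[C:8](=[CH:2]/[CH3:9])/[CH:3]=[CH:5]\[CH:11]=[CH2:1]`

The two reactions drawn here belong to one class: read from left to right, each is a [1,7]-sigmatropic hydrogen shift.

The single change between the two structures is the group on C8: a methoxy group, bonded through oxygen, in the methoxy member, and an ethyl group in the ethyl member. Each reactant is an open chain of seven carbons, running C9, C2, C8, C3, C5, C11, C1, with three conjugated double bonds and a methyl end at C1. In both reactions H1-C1 breaks and H1-C9 forms, which carries H1 from one end of the chain to the other. In the same step, C2-C9, C3-C8 and C11-C5 each drop to a single bond, while C8-C2, C5-C3 and C1-C11 each rise to a double bond. The varied group stands on neither atom that exchanges H1, nor next to one: C2 lies between C8 and C9, and C3, C5 and C11 lie between C8 and C1. Each product is again a conjugated triene, now with a methyl end at C9 and a methylene end at C1.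

Gaps of 1.0 kcal/mol or less are left uncalled; each structure is the one optimised at B3LYP-D3(BJ)/def2-SVP, whatever the level of its energy; every barrier below is an electronic energy in the gas phase; both members' barriers are counted from the reactant at its lowest located minimum. At B3LYP-D3(BJ)/def2-SVP the barrier is 25.4 kcal/mol for the methoxy member and 22.9 kcal/mol for the ethyl member; the gap is 2.5 kcal/mol, and the lower barrier is the ethyl member's. The methoxy member comes to a barrier of 27.0 kcal/mol at B3LYP-D3(BJ)/def2-TZVP, the ethyl member to one of 24.9 kcal/mol: the two lie 2.1 kcal/mol apart, and the ethyl member has the lower barrier. The change from B3LYP-D3(BJ)/def2-SVP to B3LYP-D3(BJ)/def2-TZVP moves the methoxy member's barrier by +1.6 kcal/mol and the ethyl member's by +2.0 kcal/mol: the gap (the ethyl member's barrier less the methoxy member's) goes from -2.5 kcal/mol to -2.1 kcal/mol and so moves by 0.4 kcal/mol. Taking the counted pairs of the class together, 164 pairs of 66 reactions, barriers move by 2.1 kcal/mol in the median, gaps by 0.2 kcal/mol, each taken without its sign; in eight of ten pairs the gap moves by 0.4 kcal/mol at most; the order that is called at B3LYP-D3(BJ)/def2-SVP, in 102 pairs, stands at B3LYP-D3(BJ)/def2-TZVP in 89, is turned round in none and is too close to call in 13; this pair is one of those counted. When a further pair of the class is taken up, the estimate of the gap at B3LYP-D3(BJ)/def2-TZVP is the gap at B3LYP-D3(BJ)/def2-SVP, to within 0.4 kcal/mol in eight cases of ten; a single barrier is another matter: its median move, 2.1 kcal/mol, is at least twice the gap's, 0.2 kcal/mol; these numbers leave aside how near either level comes to the truth. Here the gap moves by 0.4 kcal/mol, which is within the allowance of 0.4 kcal/mol; the order of the two holds, with the ethyl member the lower at B3LYP-D3(BJ)/def2-SVP as at B3LYP-D3(BJ)/def2-TZVP.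

How often such an estimate holds was counted on some computed cases of the class; for further cases it may hold less often.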